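Which bonds have to be made and broken in `C[C@H](CC#N)[c:7]1[n:9][s:5][c:3](=O)[o:4]1>>C[C@H](CC#N)[C:7]#[N+:9][S-:5].O=[C:3]=[O:4]`?

As drawn, from left to right, this step is a loss of carbon dioxide from a 1,3,4-oxathiazol-2-one to a nitrile sulfide.

Two bonds have to be broken, C7-O4 and S5-C3, and no new connection between atoms has to be made. Two further bonds stay in place and change their order: C7-N9 and C3-O4.

Let us take the reactant atom by atom. Its five-membered ring runs from C7 to N9, from N9 to S5, from S5 to C3, from C3 to O4, and from O4 back to C7. C3 carries an oxygen outside the ring as a carbonyl group. C7 carries the side chain, which begins at a stereocentre: a carbon with a hydrogen, a methyl group and a cyanomethyl group. N9 and S5 carry nothing beyond their ring neighbours.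

Breaking C7-O4 and S5-C3 cuts the ring into two fragments. One fragment holds C3, O4 and the carbonyl oxygen. It is carbon dioxide, `O=[C:3]=[O:4]`, in which C3-O4 rises to a double bond and C3 bears two double bonds to oxygen. The other fragment holds C7, N9 and S5 with the side chain. It is `C[C@@H]([C:7]#[N+:9][S-:5])CC#N`, in which C7-N9 rises to a triple bond, N9 bears a formal positive charge, and S5, now a terminal atom, bears a formal negative charge. N9 keeps its bond to S5. The stereocentre, the methyl group and the cyano group of the side chain stand as they do in the reactant.

Counted from the reactant at its lowest located minimum: electronic energies, gas phase, geometries from B3LYP-D3(BJ)/def2-SVP throughout.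

At B3LYP/def2-SVP this step's barrier is 34.9 kcal/mol, at B3LYP-D3(BJ)/def2-SVP 34.4 kcal/mol: a move by -0.5 kcal/mol.

Over 170 steps of the class, computed alike, that change has a median of -0.2 kcal/mol; its middle eight tenths run from -0.4 kcal/mol to -0.1 kcal/mol: this step lies under the lower end of that span.

A small median move, -0.2 kcal/mol: what counts on a next step of this class computed alike is the allowance, 0.2 kcal/mol around the barrier at B3LYP/def2-SVP with the median added: it held in eight of ten or more of these steps.

For this step the sum did not come within the allowance: 34.7 kcal/mol, 0.3 kcal/mol from its barrier at B3LYP-D3(BJ)/def2-SVP; without the median added the miss is 0.5 kcal/mol; this step is one of the 170 steps counted.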